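The structures as drawn put a ketene carbon at one end of a carbon chain and a methyl-bearing carbon at the other: `CC(C)O[C:3](/[CH:9]=[CH:5]\[CH:1]=[CH:8]\C)=[C:2]=O>>CC(C)O[C:3]1=[CH:9][CH:5]=[CH:1][C@H:8](C)[C:2]1=O`. C2 is the ketene carbon: it carries its oxygen by a double bond and is doubly bound to C3 as well. C3 carries the isopropoxy group and is singly bound to C9. C8 carries the methyl group and one hydrogen, and C9, C5 and C1 carry one hydrogen each. Counted along the chain, C2, C3, C9, C5, C1 and C8 make six carbons, with C2 and C8 at its two ends.

The step drawn here, read from left to right, is a six-electron ring closure of a dienylketene to a cyclohexa-2,4-dienone.

Which bond is new? C2-C8 forms, and it joins the two ends of the chain.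

What becomes of the bonds along the chain? C2-C3 drops to a single bond. C3-C9 rises to a double bond. C9-C5 drops to a single bond. C5-C1 rises to a double bond. C1-C8 drops to a single bond.

What is new in the product? It holds a six-membered carbon ring. C2 is now a ring ketone carbon, bound to C3 and C8. C8 now bears C2, the methyl group and one hydrogen, and it is drawn as a stereocentre.

Measured from the reactant at its lowest located minimum, the two barriers share one level, B3LYP-D3(BJ)/def2-SVP, which also gave geometries and harmonic frequencies; the gas counts as ideal, 1 atm, 298.15 K; in this class one molecule passes through the saddle point.

A Gibbs free energy of activation adds to the electronic barrier the changes in zero-point energy, thermal enthalpy and, times minus the temperature, entropy.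

This step has an electronic barrier of 5.7 kcal/mol; in free energy it stands at 6.5 kcal/mol: a correction of +0.8 kcal/mol.

+1.9 kcal/mol is the entropy term by itself: translation and nearly all rotation of the single molecule carry through to the saddle point unchanged.

Among 122 steps of this class the correction runs from +0.5 kcal/mol to +2.1 kcal/mol in four cases of five, with +1.3 kcal/mol as its median; the step told here lies inside that range.

With 1.3 kcal/mol added, the electronic barrier met the barrier in free energy within 0.8 kcal/mol in at least four of five counted steps; the same serves for a further step of the class.

Applied here the rule yields 7.0 kcal/mol, the calculation 6.5 kcal/mol; that leaves 0.5 kcal/mol, which is inside the margin.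

How often such an estimate holds was counted on some computed cases of the class; for further cases it may hold less often.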